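`NC=[N+:7]=[CH-:6].[H][H]`

On seeing the structures, the forecaster thought of a one-carbon insertion, since both hydrogen atoms were to end on the same carbon. The drawn structures say this much: C6 is the terminal carbon of a cumulated chain, it carries a formal negative charge, and its neighbour N7 carries a formal positive one, with an amino group at the other end of the chain. In the step C6-Ha forms, C6-Hb forms and Ha-Hb breaks, so the reacting atoms make up a ring of three. To fix the names, partner A is `[CH-:6]=[N+:7]=CN`, which bears C6 and N7, and partner B is `[H][H]`, which bears Hb and Ha.

The forecaster pictured C6 as a carbene-like centre with a filled lone pair and an empty orbital. It reasoned that N7 and the amino group would feed electron density into that empty orbital, so that C6 should accept density from the hydrogen molecule only weakly. The forecaster concluded that a real barrier should therefore appear in place of a capture free of any barrier. For the geometry, the forecaster expected a side-on approach of the hydrogen molecule. Hb was expected to lean toward the empty orbital, while the lone pair was expected to push toward Ha. The forecaster inferred that C6-Hb would be the closer of the two contacts at the saddle point and that C6-Ha would still be the more distant one. On the position of the saddle point, the forecaster argued that a large release of energy should pull it toward the reactant side, and it reasoned that the barrier it had in mind would push the other way, so that the guess was a central transition state.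

Now the calculation, geometry before energy. The located saddle point shows lengths of 1.32 Å for C6-Ha and 1.96 Å for C6-Hb and 0.95 Å for Ha-Hb at the transition state. For comparison, the path carries an Ha-Hb distance of 0.76 Å at the reactant end of the path and a C6-Ha distance of 1.11 Å at the product end of the path. How far each bond has come is a matter of bond orders, and here the bond orders are of Wiberg's kind, in the IAO basis and the charges are IAO charges, at B3LYP-D3(BJ)/def2-SVP. By that measure C6-Ha stands at 52% of its change in bond order at the transition state, and C6-Hb stands at 34% of its change in bond order. For the bond of the hydrogen molecule, Ha-Hb stands at 54% of its change in bond order. As an average, the three forming and breaking bonds have made 47% of their change in bond order on average.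

The energies need a convention: the level is M06-2X/def2-TZVP//B3LYP-D3(BJ)/def2-SVP in the gas phase and the energies are given in electronic energy, unless something else is named; a barrier is counted from the complex of the two partners. The calculation gives a barrier of 19.0 kcal/mol in electronic energy above the complex of the two partners at M06-2X/def2-TZVP//B3LYP-D3(BJ)/def2-SVP in the gas phase. For the whole step it gives a reaction energy of -71.1 kcal/mol in electronic energy between the minima at the two ends of the path at M06-2X/def2-TZVP//B3LYP-D3(BJ)/def2-SVP in the gas phase.

The verdicts come item by item. On the height of the climb, the blind forecast of 20.0 kcal/mol for the barrier in electronic energy above the complex of the two partners at M06-2X/def2-TZVP//B3LYP-D3(BJ)/def2-SVP in the gas phase came out 1.0 kcal/mol too high, which counts as a hit. On the contact to Ha, the blind forecast of 1.85 Å for C6-Ha at the transition state came out 0.53 Å too long. On the contact to Hb, the forecast of 1.55 Å for C6-Hb came out 0.41 Å too short. On the place of the saddle point along the path, the blind forecast that the transition state would be central holds: the transition state is central.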